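`N#C[C:3]([CH:7]=[CH2:8])=[CH2:5].N#C[C:6]#[CH:4]>>N#C[C:3]1=[CH:7][CH2:8][CH:4]=[C:6](C#N)[CH2:5]1`

`C[C:3]([CH:7]=[CH2:8])=[CH2:5].N#C[C:6]#[CH:4]>>C[C:3]1=[CH:7][CH2:8][CH:4]=[C:6](C#N)[CH2:5]1`

The two reactions drawn here belong to one class: read from left to right, each is a Diels-Alder reaction with an alkyne as the dienophile.

Same in both: the dienophile, a terminal alkyne with a cyano group on C6 and a hydrogen on C4, and the four-carbon diene chain C5, C3, C7, C8, with methylene ends at C5 and C8. Two bonds form, C8-C4 and C5-C6, and no bond breaks. C3-C5 and C8-C7 drop to single bonds, C7-C3 rises to a double bond, and C4-C6 drops from a triple to a double bond.

The one group that differs stands on C3: a cyano group in the cyano member, a methyl group in the methyl member. C3 is an inner carbon of the diene. It forms no new bond itself, but it is directly bonded to C5, which does.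

Each product is a ring of six carbons, running C3, C7, C8, C4, C6, C5, with C8 and C5 as its two methylene carbons and one hydrogen each on C7 and C4. The cyano member's product carries cyano groups on C3 and C6; the methyl member's carries a methyl group on C3 and a cyano group on C6.

Both members' barriers are counted from the separated molecules; the barriers are given at B3LYP-D3(BJ)/def2-SVP, in the gas phase, all of them; which barrier is the lower is said only for gaps over 1.0 kcal/mol; both kinds of energy are computed on one set of geometries, optimised at B3LYP-D3(BJ)/def2-SVP, with the harmonic frequencies from there; a free energy here means 298.15 K and an ideal gas at 1 atm for every molecule; the free energy, unlike the electronic energy, counts that two separate molecules give up free motion to reach one saddle point.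

In electronic energy one finds a barrier of 14.8 kcal/mol for the cyano member and of 13.8 kcal/mol for the methyl member: the two lie 1.0 kcal/mol apart, too close to call.

In free energy the calculation gives 26.7 kcal/mol for the cyano member and 25.2 kcal/mol for the methyl member; the methyl member's is the lower by 1.5 kcal/mol.

The barriers move by +11.9 kcal/mol for the cyano member and by +11.4 kcal/mol for the methyl member between electronic energy and free energy; the methyl member's barrier less the cyano member's makes a gap of -1.0 kcal/mol before the change and of -1.5 kcal/mol after, a move of 0.5 kcal/mol.

With 215 pairs of 239 reactions of this class counted, a single barrier moves by a median of 12.5 kcal/mol, the gap of a pair by a median of 0.4 kcal/mol, signs left aside; eight of ten gaps stay within 0.7 kcal/mol; taken over the 138 pairs whose gap is called in electronic energy: the same order in free energy in 126, the other order in none, too close to call in 12; this pair is one of those counted.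

As for a further pair of this class, the estimate of the gap in free energy is the gap in electronic energy, to within 0.7 kcal/mol in eight cases of ten; a single barrier is another matter: its median move, 12.5 kcal/mol, is at least twice the gap's, 0.4 kcal/mol; none of these numbers says how accurate the harmonic treatment is.

Worked on this pair: a move of 0.5 kcal/mol, within the allowance of 0.7 kcal/mol; in electronic energy the two are too close to call; in free energy the methyl member has the lower barrier.

How often such an estimate holds was counted on some computed cases of the class; for further cases it may hold less often.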